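Here is what we have on the board: `[CH:2](/c1ncc(/C=C/C(c2ccccc2CN2CCN(C)CC2)=O)cc1)=[CH:6]\C(=O)NO.C1[CH:3]=[CH:7][CH:1]=[CH:9]1>>C(N1CCN(C)CC1)c1ccccc1C(/C=C/c1cnc([C@H:2]2[C@@H:6]([C@@H:9]3C[C@H:3]2[CH:7]=[CH:1]3)C(NO)=O)cc1)=O`. On the left stand the substrate and the cyclopentadiene. In the substrate, C2 and C6 are the alkene carbons. C2 bears the pyridine ring and C6 bears a carbonyl group. In the cyclopentadiene, C3 and C9 are the ends of the diene unit. Now we look across the arrow. In the product, C2-C3 and C6-C9 are new bonds, and C2-C6 falls to a single bond. Within the old cyclopentadiene, C3-C7 and C1-C9 drop to single bonds, and C7-C1 becomes double.

This is a Diels-Alder reaction.

Before any number, we take up a forecast. The forecaster had the structures, the bonds that change, the method and what was asked, but no number. The forecaster expected the alkene to be activated at both ends. The forecaster judged the carbonyl on C6 a weak acceptor, much like an amide, and it thought the pyridine ring on C2 would be electron-poor. The forecaster reasoned that substitution at both ends and lost conjugation should raise the barrier. The forecaster also reasoned that the reactive cyclopentadiene and contact between the partners should pull the barrier back down.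

For the new bonds, the forecaster reasoned that the two acceptors would pull in opposite directions and give a fairly balanced transition state. The forecaster argued that bonding first at C6 would leave negative charge at C2, where the ring could spread it. The forecaster thought that bonding first at C2 would put charge beside the weaker carbonyl. The forecaster also judged C2 the more encumbered end because of its ring. The forecaster concluded that C6-C9 should be slightly shorter than C2-C3 at the transition state.

Now we turn to the calculation. OrbMol v2 (a neural network potential) supplied the geometries and energies. The potential was fitted to ωB97M-V/def2-TZVPD. Energies and geometries both carry a correction from a small network taught on like steps at the potential's target DFT level. Gas-phase electronic energy is meant, measured from the isolated molecules.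

The step costs an activation barrier of 12.0 kcal/mol. The blind forecast of 14.0 kcal/mol for the barrier lies 2.0 kcal/mol over the calculated value. For the overall step we write down a reaction energy of -27.9 kcal/mol between the separate, relaxed molecules of the two sides. A single starting conformer underlies the barrier.

Next we go to the bonds at the transition state. GFN2-xTB supplied charges and Wiberg bond orders. The new bonds appear as C2-C3 with a bond order of 0.31 at the transition state and C6-C9 with a bond order of 0.32. The alkene of the substrate shows C2-C6 with a bond order of 1.42. Within the cyclopentadiene we find C3-C7 with a bond order of 1.46, C7-C1 with a bond order of 1.41 and C1-C9 with a bond order of 1.46.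

We close with the distances. The optimised structure shows C2-C3 at 2.20 Å at the saddle point. The guess of 2.26 Å for C2-C3 is 0.06 Å longer than the calculated value. On the carbonyl side, the same structure has C6-C9 measuring 2.21 Å at the saddle. The forecast of 2.19 Å for C6-C9 is 0.02 Å shorter than the calculated value. The carbonyl group on the alkene lies away from the diene (exo), and the other approach is not told here.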